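`CC(=O)/[CH:9]=[N+:5](/C)[CH2-:6].FC(F)(F)[CH:4]=[CH2:8]`

Two bonds have to be made, C9-C8 and C6-C4, and none has to be broken, while C8-C4 drops to a single bond. The atoms involved sit in two molecules, `CC(=O)/[CH:9]=[N+:5](/C)[CH2-:6]` and `FC(F)(F)[CH:4]=[CH2:8]`. In the nitrogen-containing molecule, C9 carries an acetyl group and a hydrogen and is doubly bonded to N5, which carries a methyl group and the plus sign of the drawing, and C6 is a methylene end bearing the minus sign. C9, N5 and C6 thus make a chain of three atoms with carbon at both ends. In the other molecule, C4 carries the trifluoromethyl group and a hydrogen, C8 is a methylene end, and the double bond joins the two. Each end of the chain is paired with one end of that double bond: C9 with C8, and C6 with C4. Each pairing joins a carbon with a substituent to a methylene end, the acetyl-bearing C9 meeting C8 and C6 meeting the trifluoromethyl-bearing C4, and the two new bonds therefore differ in what they join, although both link carbon to carbon. The product, `CC(=O)[C@@H:9]1[CH2:8][C@H:4](C(F)(F)F)[CH2:6][N:5]1C`, has a five-membered ring. Its members are C9, C8, C4, C6 and N5, and N5 now has three single bonds, with the signs of the drawing gone. The acetyl group and the trifluoromethyl group stay as they are, attached to C9 and C4, which each hold four different groups in the product. The transition state in question has the exo shape, with the acetyl carbonyl group s-cis to the C9-N5 double bond. The step drawn here, read from left to right, is a 1,3-dipolar cycloaddition of an azomethine ylide to an alkene. Three matters stay open in the drawings. How high is the barrier on the way to the ring? Where along the path does the transition state lie? And do C9-C8 and C6-C4 change together or one after the other? Two conventions apply from here on. Charges are IAO charges and bond orders are Wiberg bond orders in the IAO basis. Unless something else is named, an energy here is an electronic energy at B3LYP-D3(BJ)/def2-SVP in the gas phase, and a barrier is counted from the complex of the two partners. The opening look goes to the distance within each carbon pair. At 4% of the stretch of the path in which the bonds change the electronic energy at B3LYP-D3(BJ)/def2-SVP in the gas phase is 2.0 kcal/mol above the complex of the two partners, with C9-C8 at 2.74 Å (bond order 0.09), C6-C4 at 2.75 Å (0.09). The next place to find is the saddle point of the path. The transition state comes at 36% of the stretch of the path in which the bonds change. Judged by how far the bond changes have come, the transition state is early. In the calculation the climb to this point comes out as a barrier in electronic energy above the complex of the two partners at B3LYP-D3(BJ)/def2-SVP in the gas phase that comes to 4.4 kcal/mol. Beside it stands a barrier in electronic energy above the complex of the two partners at ωB97M-V/def2-TZVP//B3LYP-D3(BJ)/def2-SVP in the gas phase that comes to 6.0 kcal/mol. Now the two new bonds at this saddle point. C6-C4 and C9-C8 are about equally far along at the transition state. The midpoint of each change can be placed as well. C9-C8 is half changed at 58% of the stretch of the path in which the bonds change, and C6-C4 is half changed at 53% of that stretch. As for the profile, the path has a single stage. The same distances and bond orders are worth reading once more, on the product side of the transition state. At 98% of the stretch of the path in which the bonds change the electronic energy at B3LYP-D3(BJ)/def2-SVP in the gas phase is 33.5 kcal/mol below the complex of the two partners, with C9-C8 at 1.73 Å (bond order 0.88), C6-C4 at 1.63 Å (0.93). The point at 98% of that stretch is not the path's end: its energy stands 10.0 kcal/mol above the minimum at the product end of the path. The calculation gives a reaction energy in electronic energy between the minima at the two ends of the path at B3LYP-D3(BJ)/def2-SVP in the gas phase that comes to -43.5 kcal/mol. B3LYP-D3(BJ)/def2-SVP puts this step's reaction energy too high: on the same geometries ωB97M-V/def2-TZVP gives -51.7 kcal/mol.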